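`COc1cccc(-c2ccc[c:4]([C:3](=O)[N:5]=[N+:2]=[N-:9])c2)c1`

The ring carbon C4 is where the drawing starts. It bears the carbonyl carbon C3, and C3 carries, besides its oxygen, the azide chain N5, N2, N9: N5 is the nitrogen bound to C3, N2 holds the formal positive charge and N9 the formal negative charge. On the left, N5 is drawn with a single bond to C3 and a double bond to N2. The same benzene ring carries a methoxyphenyl group meta to C4, and none of the atoms of that group is labelled.

The reaction as drawn is `COc1cccc(-c2ccc[c:4]([C:3](=O)[N:5]=[N+:2]=[N-:9])c2)c1>>COc1cccc(-c2ccc[c:4]([N:5]=[C:3]=O)c2)c1.[N:2]#[N:9]`. The step drawn here, read from left to right, is a Curtius rearrangement.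

Setting the two sides against each other, C4-N5 forms, C4-C3 breaks and N5-N2 breaks. The aryl ring thus ends on N5, and C3-N5 rises to a double bond. C3 keeps its oxygen on both sides, and N2 and N9 leave as dinitrogen, `N#N`. The drawing settles which atoms take part; it leaves open the height of the step and the timing of these changes. Those open matters are taken up along the path, from the reactant end onward.

Throughout, barriers are counted from the minimum at the reactant end of the path; unless something else is named they are given in electronic energy, in the gas phase, at B3LYP-D3(BJ)/def2-SVP. For the bonds, the bond orders are of Wiberg's kind, in the IAO basis and the charges are IAO charges.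

The atoms to watch are C4, C3, N5 and N2, and the bonds among them are C4-N5, C4-C3 and N5-N2. At 1% of the stretch of the path in which the bonds change the electronic energy at B3LYP-D3(BJ)/def2-SVP in the gas phase is 17.0 kcal/mol above the minimum at the reactant end of the path, with C4-N5 at 2.36 Å (bond order 0.02), C4-C3 at 1.52 Å (0.94), N5-N2 at 1.35 Å (1.32).

Where does the transition state lie? The transition state comes at 22% of the stretch of the path in which the bonds change, and judged by how far the bond changes have come, the transition state is early.

How high does the transition state stand? The calculation finds a barrier of 41.0 kcal/mol in electronic energy above the minimum at the reactant end of the path at B3LYP-D3(BJ)/def2-SVP in the gas phase. Beside it stands a barrier of 31.9 kcal/mol in electronic energy above the minimum at the reactant end of the path at ωB97M-V/def2-TZVP//B3LYP-D3(BJ)/def2-SVP in the gas phase.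

Do C4-N5, C4-C3 and N5-N2 change together or one after the other? Along the path C4-N5 lags behind N5-N2, and along the path C4-C3 lags behind N5-N2. Along the path the bonds change in one stage.

Where along the path does each of these bonds reach the midpoint of its change? N5-N2 reaches half of its change at 16% of the stretch of the path in which the bonds change, C4-N5 reaches half of its change at 44% of that stretch and C4-C3 reaches half of its change at 44% of that stretch.

C4 is the atom to look at next, with its bonds to C3 and N5, and N5-N2 beside them. At 52% of the stretch of the path in which the bonds change the electronic energy at B3LYP-D3(BJ)/def2-SVP in the gas phase is 13.0 kcal/mol above the minimum at the reactant end of the path, with C4-N5 at 1.70 Å (bond order 0.66), C4-C3 at 1.73 Å (0.39), N5-N2 at 2.29 Å (0.04). The point at 52% of that stretch is not the path's end: its energy stands 60.2 kcal/mol above the minimum at the product end of the path. The step has a reaction energy of -47.2 kcal/mol in electronic energy between the minima at the two ends of the path at B3LYP-D3(BJ)/def2-SVP in the gas phase. On the same geometries the more reliable ωB97M-V/def2-TZVP gives this step a reaction energy of -55.4 kcal/mol.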